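The bonds to make and break are those between the named atoms in this reaction: `[H]/N=[CH:3]\[C@@H:1](C)[CH:5]=O>>C[CH:1]=[C:5]=O.N=[CH2:3]`. This step is classed by the bonds that change in it: a carbon-hydrogen bond forms, a carbon-carbon bond breaks, a carbon-hydrogen bond breaks and a carbon-carbon single bond becomes a double bond; the other members are steps that start from one molecule, taken from two public data sets and computed anew, that share this pattern. Membership goes by the changing bonds and by which of them share an atom, not by what else the molecule bears; the largest member has 10 non-hydrogen atoms.

By label, C3-H5 forms, C5-H5 breaks, C1-C3 breaks, and C1-C5 rises to a double bond. The starting material `[H]/N=[CH:3]\[C@@H:1](C)[CH:5]=O` is a small open-chain molecule with no formal charge, an aldehyde at one end and an imine at the other. C5 is the aldehyde carbon: it bears the double-bonded oxygen and H5, the aldehyde hydrogen. C3 is the imine carbon: it bears one hydrogen of its own and a double bond to a nitrogen that carries a hydrogen. Between them stands C1, a stereocentre as drawn, with a methyl group and one hydrogen on it. C3 and C5 are both joined to C1 and not to each other, and H5 has to pass from one to the other. At the saddle point the reacting atoms C1, C3, C5 and H5 form a ring of four atoms. One molecule gives two: methylketene `C[CH:1]=[C:5]=O`, in which C1 is no longer a stereocentre and C5 bears C1 and the oxygen and nothing else, and methanimine `[CH2:3]=N`, in which C3 now has two hydrogens, the former H5 among them.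

The geometries come from B3LYP-D3(BJ)/def2-SVP; the barriers, electronic energies in the gas phase, count from the minimum at the reactant end of the path. This step's barrier is 72.7 kcal/mol at B3LYP-D3(BJ)/def2-SVP and 80.3 kcal/mol at ωB97M-V/def2-TZVP: it moves by +7.6 kcal/mol. Of its class 309 steps are computed alike: for them that move has a median of +2.7 kcal/mol, and eight of ten lie between +0.1 kcal/mol and +5.4 kcal/mol: this step lies over the upper end of that span. Take the barrier at B3LYP-D3(BJ)/def2-SVP of a next step computed alike and add the median of its class; the barrier at ωB97M-V/def2-TZVP should lie within 2.7 kcal/mol of that: eight of ten or more of the counted steps lay inside. This step's own barriers, 72.7 kcal/mol at B3LYP-D3(BJ)/def2-SVP and 80.3 kcal/mol at ωB97M-V/def2-TZVP, differ by 7.6 kcal/mol; the class's median added gives a sum of 75.4 kcal/mol, 4.9 kcal/mol away: outside the allowance. This step is itself among the 309 steps counted.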